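`c1ccc([C:7]#[N+:9][CH2-:5])cc1.Fc1cc(F)cc([C:2]#[CH:6])c1`

A phenyl ring sits on C7 and a difluorophenyl ring on C2 in the reaction as drawn: `c1ccc([C:7]#[N+:9][CH2-:5])cc1.Fc1cc(F)cc([C:2]#[CH:6])c1>>Fc1cc(F)cc([C:2]2=[CH:6][CH2:5][N:9]=[C:7]2c2ccccc2)c1`. The step drawn here, read from left to right, is a 1,3-dipolar cycloaddition of a nitrile ylide to an alkyne. The left side holds two molecules. The nitrile ylide is a chain of three heavy atoms, C7, N9 and C5. C7 carries the phenyl ring and no hydrogen, and it is triply bonded to N9, which bears a formal positive charge. C5 is a methylene end with a formal negative charge, singly bonded to N9. The alkyne has its triple bond between C2 and C6. C2 carries the difluorophenyl ring, whose two fluorine atoms stand meta to the point of attachment, and C6 carries one hydrogen. The right side holds one uncharged molecule with a five-membered ring of C2, C6, C5, N9 and C7. Two bonds form: C7-C2 links the phenyl-bearing carbon of the ylide to the aryl-bearing carbon of the alkyne, and C5-C6 links the methylene end to the alkyne carbon that bears hydrogen. No bond breaks in the drawing. C2-C6 is drawn as a double bond in the ring, and the carbon-nitrogen triple bond of the ylide is drawn there as a double bond as well. The formal charges of the ylide are absent from the product. In the ring, the two aryl-bearing carbons C2 and C7 are direct neighbours, and C5, with its two hydrogens, stands between C6 and N9. All energies are electronic energies in the gas phase; one set of geometries, optimised at B3LYP-D3(BJ)/def2-SVP, serves both levels; each reaction energy is taken between the separate, relaxed molecules of the two sides. This step's reaction energy is -91.6 kcal/mol at B3LYP-D3(BJ)/def2-SVP and -95.8 kcal/mol at ωB97M-V/def2-TZVP; the shift is -4.2 kcal/mol. For this class (296 counted steps), the median shift is -2.9 kcal/mol and eight of ten fall between -4.5 kcal/mol and -2.2 kcal/mol; this step is among those counted and lies inside that span. For a further step of this class, the estimate of the reaction energy at ωB97M-V/def2-TZVP is the value at B3LYP-D3(BJ)/def2-SVP less 2.9 kcal/mol; 1.6 kcal/mol is the margin, that span's farthest reach from its median; it is the shift's spread that the margin measures: how near either level comes to the true value is another matter. For this step the rule yields -91.6 kcal/mol less 2.9 kcal/mol, that is -94.5 kcal/mol, where ωB97M-V/def2-TZVP gives -95.8 kcal/mol, 1.3 kcal/mol away, inside the margin.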